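Start with what sits on the reacting atoms. In the diazo compound `C[C:2](C)=[N+:4]=[N-:6]` the carbon C2 carries two methyl groups and is joined to N4, which is joined to the terminal nitrogen N6. In the alkyne `c1ccc(C[C:3]#[CH:1])nc1` the two ends differ as well: C1 carries a single hydrogen, while C3 carries a methylene group that links it to the pyridine ring. That ring sits one carbon away from the triple bond, and its nitrogen is no reacting atom.

Each end of the diazo unit has to find a carbon of the triple bond, and there are two ways to pair them. One pairing runs `C[C:2](C)=[N+:4]=[N-:6].c1ccc(C[C:3]#[CH:1])nc1>>C[C:2]1(C)[N:4]=[N:6][C:3](Cc2ccccn2)=[CH:1]1`. The new bonds are C2-C1 and N6-C3. The substituted alkyne carbon ends up bonded to nitrogen in the ring, and this is the substituted carbon at nitrogen path. The other pairing runs `C[C:2](C)=[N+:4]=[N-:6].c1ccc(C[C:3]#[CH:1])nc1>>C[C:2]1(C)[N:4]=[N:6][CH:1]=[C:3]1Cc1ccccn1`. The new bonds here are C2-C3 and N6-C1. The substituted alkyne carbon now ends up bonded to the dimethyl carbon, and this is the substituted carbon at carbon path.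

Two bonds form on each path. Both products are five-membered rings built from C2, N4, N6, C1 and C3, and both methyl groups stay on C2. In both, C2-N4 drops to a single bond and the triple bond C1-C3 ends up as a double bond. The two products differ in where the pyridylmethyl arm sits: `CC1(C)C=C(Cc2ccccn2)N=N1` against `CC1(C)N=NC=C1Cc1ccccn1`.

Before any numbers, the forecaster reasoned that the two methyl groups would push electron density onto C2 and that C2 would act as the nucleophilic end of the dipole. The forecaster thought that the empty orbital of the alkyne would be larger on C1 than on C3. It reasoned that C2 should therefore pair with C1 and N6 with C3. The forecaster argued that on the other pairing the two methyl groups would sit right beside the pyridylmethyl arm, and that on this pairing they would meet only a hydrogen. The forecaster expected that the substituted carbon at nitrogen path would have the lower barrier.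

What follows is electronic energy at ωB97M-V/def2-TZVP on geometries from B3LYP-D3(BJ)/def2-SVP in the gas phase, with each barrier counted from the separated molecules, wherever nothing else is named. On the barrier of each path, the blind forecast that the substituted carbon at nitrogen path would have the lower barrier does not hold: the barrier in electronic energy above the separated molecules at ωB97M-V/def2-TZVP//B3LYP-D3(BJ)/def2-SVP in the gas phase on the substituted carbon at carbon path, 12.9 kcal/mol, and that on the substituted carbon at nitrogen path, 12.4 kcal/mol, are about the same. Placed side by side, the barrier in electronic energy above the separated molecules at ωB97M-V/def2-TZVP//B3LYP-D3(BJ)/def2-SVP in the gas phase of the substituted carbon at nitrogen path and that of the substituted carbon at carbon path lie 0.5 kcal/mol apart, which counts as about the same. The substituted carbon at nitrogen path and the substituted carbon at carbon path lie too close to name a winner.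

Next come the two transition states, one at a time, with the same questions for each: how far apart are the reacting atoms, and how much of each new bond is there? At each transition state the reacting atoms form a ring of five atoms. By bond order is meant the Wiberg bond order in the IAO basis, at B3LYP-D3(BJ)/def2-SVP.

For the substituted carbon at nitrogen path, the optimised structure has lengths of 2.23 Å for C2-C1 and 2.39 Å for N6-C3 at the transition state of the substituted carbon at nitrogen path. In bond-order terms, C2-C1 has covered 29% of the way to its product bond order, and N6-C3 has covered 20% of the way to its product bond order.

Turning to the substituted carbon at carbon path, the optimised structure has lengths of 2.31 Å for C2-C3 and 2.28 Å for N6-C1 at the transition state of the substituted carbon at carbon path. In the same terms, C2-C3 has covered 28% of the way to its product bond order, and N6-C1 has covered 24% of the way to its product bond order. The transition state is early in both paths.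

Past the transition state, each path runs on to its ring. For the two products, the reaction energy in electronic energy between the separate, relaxed molecules of the two sides at ωB97M-V/def2-TZVP//B3LYP-D3(BJ)/def2-SVP in the gas phase on the substituted carbon at carbon path, -60.5 kcal/mol, and that on the substituted carbon at nitrogen path, -60.6 kcal/mol, are about the same. The method behind the geometries gives its own pair of barriers for the same structures, and there the barrier in electronic energy above the separated molecules at B3LYP-D3(BJ)/def2-SVP in the gas phase on the substituted carbon at carbon path, 9.5 kcal/mol, and that on the substituted carbon at nitrogen path, 9.6 kcal/mol, are about the same.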